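How do I read this step from its structures, and what barrier belongs to it? Start with the groups around the reacting atoms in the drawing, `CN(C)C(=O)[C:8]1=[CH:6][CH2:9][CH:3]=[C:11](C)[CH2:4]1>>CN(C)C(=O)[c:8]1[cH:6][cH:9][cH:3][c:11](C)[cH:4]1.[H][H]`. The dimethylamide group sits on C8 and the methyl group on C11, and these two substituted carbons flank the ring methylene C4. The other ring methylene, C9, lies between C6 and C3, each of which bears one hydrogen and no group. As drawn, from left to right, this step is a loss of dihydrogen from a cyclohexa-1,4-diene to an arene. The reactant is a six-membered carbon ring whose two double bonds are C8-C6 and C3-C11, and the two methylene carbons stand opposite each other across it. One hydrogen leaves each of them: H9-C9 breaks, C4-H4 breaks, and H9-H4 forms, which gives dihydrogen. Within the ring, C9-C3, C9-C6, C11-C4 and C4-C8 gain double-bond character, and C3-C11 and C8-C6 give up part of theirs. What is new in the other product is the arene ring, in which C9 and C4 each bear a single hydrogen. The geometries come from B3LYP-D3(BJ)/def2-SVP; the barriers, electronic energies in the gas phase, count from the reactant at its lowest located minimum. At B3LYP-D3(BJ)/def2-SVP this step's barrier is 45.7 kcal/mol, at B3LYP-D3(BJ)/def2-TZVP 46.2 kcal/mol: a move by +0.5 kcal/mol. Its class, 100 steps computed alike, has a median of +0.4 kcal/mol for that change, with eight of ten from +0.2 kcal/mol to +0.6 kcal/mol: this step lies inside that span. To estimate the barrier at B3LYP-D3(BJ)/def2-TZVP of a next step computed alike, take its barrier at B3LYP-D3(BJ)/def2-SVP, add the median of the class and keep 0.2 kcal/mol as allowance; eight of ten or more of the counted steps lay inside. Left as it stands, this step's 45.7 kcal/mol at B3LYP-D3(BJ)/def2-SVP lies 0.5 kcal/mol from its barrier at B3LYP-D3(BJ)/def2-TZVP; the class's median added gives a sum of 46.1 kcal/mol, 0.1 kcal/mol away: within the allowance. None of the 100 steps counted is this step.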